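`Fc1ccc([C:8]#[N+:7][CH2-:1])cc1.c1ccc([C:5]#[CH:9])nc1>>Fc1ccc([C:8]2=[N:7][CH2:1][C:5](c3ccccn3)=[CH:9]2)cc1` is the 2-pyridyl member, `Fc1ccc([C:8]#[N+:7][CH2-:1])cc1.Fc1ccc([C:5]#[CH:9])cc1>>Fc1ccc([C:8]2=[N:7][CH2:1][C:5](c3ccc(F)cc3)=[CH:9]2)cc1` the 4-fluorophenyl member. Each of the two reactions drawn here, read from left to right, is a 1,3-dipolar cycloaddition of a nitrile ylide to an alkyne.

Same in both: the nitrile ylide `[CH2-:1][N+:7]#[C:8]c1ccc(F)cc1`. Its reacting chain runs C8, N7, C1. C8 carries a phenyl ring with fluorine para to the attachment and has a triple bond to N7, N7 has the formal plus charge, and C1 is the methylene end with the formal minus charge. Also the same in both: the other molecule is a terminal alkyne, with C9 as the end carbon holding its hydrogen and C5 as the inner carbon holding a ring substituent. Two bonds form, C8-C9 and C1-C5, and no bond breaks. C9-C5 drops to a double bond, and the carbon-nitrogen triple bond of the ylide becomes a double bond.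

The one change is the group on C5. The 2-pyridyl member has a pyridine ring bonded to C5 through the ring carbon next to the ring nitrogen. The 4-fluorophenyl member has a benzene ring bonded to C5, with fluorine para to that bond. Either way the group sits directly on a reacting atom, the one that gains the new bond to C1.

The 2-pyridyl member gives `Fc1ccc([C:8]2=[N:7][CH2:1][C:5](c3ccccn3)=[CH:9]2)cc1`, the 4-fluorophenyl member gives `Fc1ccc([C:5]2=[CH:9][C:8](c3ccc(F)cc3)=[N:7][CH2:1]2)cc1`. Each product is a neutral five-membered ring of C8, N7, C1, C5 and C9, with a methylene at C1 and a hydrogen on C9.

Two barriers that lie 1.0 kcal/mol or less apart count as too close to call; one set of geometries, from B3LYP-D3(BJ)/def2-SVP, serves both kinds of energy, and the harmonic frequencies come from there too; either member's barrier starts from the separated molecules; the level B3LYP-D3(BJ)/def2-SVP and the gas phase apply to every barrier here; a free energy here means 298.15 K and an ideal gas at 1 atm for every molecule; the free energy, unlike the electronic energy, counts that two separate molecules give up free motion to reach one saddle point.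

For the 2-pyridyl member the barrier in electronic energy is 2.1 kcal/mol, for the 4-fluorophenyl member it is 5.2 kcal/mol; between the two lies a gap of 3.1 kcal/mol, the 2-pyridyl member being the lower.

The 2-pyridyl member comes to a barrier of 14.1 kcal/mol in free energy, the 4-fluorophenyl member to one of 16.0 kcal/mol: the two lie 1.9 kcal/mol apart, and the 2-pyridyl member has the lower barrier.

Going from electronic energy to free energy, the barrier of the 2-pyridyl member moves by +12.0 kcal/mol, that of the 4-fluorophenyl member by +10.8 kcal/mol; taken as the 4-fluorophenyl member's barrier less the 2-pyridyl member's, the gap is +3.1 kcal/mol in electronic energy and +1.9 kcal/mol in free energy, a move of 1.2 kcal/mol.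

Taking the counted pairs of the class together, 242 pairs of 245 reactions, barriers move by 12.3 kcal/mol in the median, gaps by 0.5 kcal/mol, each taken without its sign; in eight of ten pairs the gap moves by 1.0 kcal/mol at most; 167 of the pairs have a gap that is called in electronic energy: in free energy the order is kept in 147 of these, turned round in 1 and too close to call in 19; the class's count takes in this pair too.

For a further pair of this class, the gap in free energy is estimated as the gap in electronic energy, plus or minus 1.0 kcal/mol in eight cases of ten; a barrier by itself moves by 12.3 kcal/mol in the median, at least twice as far as a gap (0.5 kcal/mol); these numbers are on the change of the kind of energy alone, not on how true the harmonic treatment is.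

The gap of this pair moves by 1.2 kcal/mol, which lies beyond the 1.0 kcal/mol that covers eight cases of ten; and the order stands: the lower barrier is the 2-pyridyl member's in electronic energy and in free energy.

How often such an estimate holds was counted on some computed cases of the class; for further cases it may hold less often.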